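`Fc1ccccc1/[CH:8]=[CH:7]/[CH2:2][B:3]1OCCO1`

A fluorophenyl ring sits on the alkene carbon C8, which is double bonded to C7. C7 is bonded to the methylene carbon C2, and C2 carries the boron atom B3. Two ring oxygen atoms sit on B3, and a two-carbon bridge links these oxygen atoms. Read as drawn, the step is `Fc1ccccc1/[CH:8]=[CH:7]/[CH2:2][B:3]1OCCO1>>Fc1ccccc1[C@@H:8]([CH:7]=[CH2:2])[B:3]1OCCO1`. On the right of the arrow, B3 sits on C8 beside the fluorophenyl ring, and C7 and C2 make up a terminal vinyl group. B3-C8 forms and B3-C2 breaks, C7-C8 drops to a single bond, and C2-C7 rises to a double bond. As drawn, from left to right, this step is a 1,3-borotropic shift of an allylboron compound.

From the structures one would expect a single stage, with one transition state in which boron bridges both ends of the allyl unit and no intermediate. The forecaster reasoned that the alkene of the reactant would lose its conjugation with the fluorophenyl ring, so the step should be uphill. The forecaster concluded that an uphill step should have a late transition state, with B3-C8 substantially formed. It reasoned that B3-C2 would then change before B3-C8. The forecaster argued that the oxygen lone pairs would weaken the ability of B3 to engage the alkene, and that the barrier would go up for that reason.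

To follow the path in numbers, energies are given in electronic energy at B3LYP-D3(BJ)/def2-SVP in the gas phase, unless something else is named, and a barrier is counted from the minimum at the reactant end of the path. For the bonds at B3, by bond order is meant the Wiberg bond order in the IAO basis. How many stages does the path have? The blind forecast that the path would run in one stage holds: the path has a single stage. Along the path, the bonds to look at are B3-C8 and B3-C2: at 26% of the stretch of the path in which the bonds change the electronic energy at B3LYP-D3(BJ)/def2-SVP in the gas phase is 30.0 kcal/mol above the minimum at the reactant end of the path, with B3-C8 at 2.19 Å (bond order 0.20), B3-C2 at 1.63 Å (0.80).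

Where does the transition state lie? The transition state comes at 50% of the stretch of the path in which the bonds change. The blind forecast that the transition state would be late does not hold: judged by how far the bond changes have come, the transition state is central. The climb to it comes out as a barrier of 41.8 kcal/mol in electronic energy above the minimum at the reactant end of the path at B3LYP-D3(BJ)/def2-SVP in the gas phase. Beside it stands a barrier of 40.2 kcal/mol in electronic energy above the minimum at the reactant end of the path at ωB97M-V/def2-TZVP//B3LYP-D3(BJ)/def2-SVP in the gas phase. The blind forecast of 36.0 kcal/mol for the barrier in electronic energy above the minimum at the reactant end of the path at B3LYP-D3(BJ)/def2-SVP in the gas phase lies 5.8 kcal/mol under the calculated value.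

What of the timing at B3? At the transition state, B3-C2 and B3-C8 are about equally far along. B3-C2 reaches half of its change at 47% of the stretch of the path in which the bonds change, and B3-C8 reaches half of its change at 49% of that stretch. The blind forecast that B3-C2 would change before B3-C8 along the path stays open: the calculation does not settle it.

Turning back to B3-C8 and B3-C2, at 99% of the stretch of the path in which the bonds change the electronic energy at B3LYP-D3(BJ)/def2-SVP in the gas phase is 20.8 kcal/mol above the minimum at the reactant end of the path, with B3-C8 at 1.57 Å (bond order 0.88), B3-C2 at 2.57 Å (0.07). The point at 99% of that stretch is not the path's end: its energy stands 15.0 kcal/mol above the minimum at the product end of the path. The calculation finds a 5.8 kcal/mol reaction energy in electronic energy between the minima at the two ends of the path at B3LYP-D3(BJ)/def2-SVP in the gas phase.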